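The forecaster thought of a ring closing across itself. I start from the same drawing, `C[C:3]1=[CH:8][N:2]=[CH:7]N(O)C1`. It is a six-membered ring. C3 carries the methyl group and is double-bonded to C8. C8 is bonded to N2. N2 is double-bonded to C7. C7 is bonded to the nitrogen that carries the hydroxyl group, and a methylene group links that nitrogen back to C3.

Now the product, `C[C:3]12CN(O)[CH:7]1[N:2]=[CH:8]2`. C3-C7 forms. C3-C8 drops to a single bond. C8-N2 rises to a double bond. C7-N2 drops to a single bond. So the four atoms C3, C8, N2 and C7 make a four-membered ring. The methylene group and the hydroxylated nitrogen make a second four-membered ring on the same edge.

What did the forecaster make of this? The forecaster pictured a four-electron closure of a cyclic azadiene. It reasoned that the ring would force the disrotatory sense, the mode disfavoured by orbital symmetry. The barrier should therefore be very large, the forecaster argued. It thought that the reactant would also give up its conjugation on the way to two fused small rings. The forecaster reasoned that C7 would be the electrophilic end and C3 the nucleophilic end, and that this would ease the closure only slightly. The forecaster assumed a product lying high above the reactant. It expected the cost of the small rings to be paid late, so the transition state should look like the product. The forming bond was expected to be inside nonbonded range but still clearly stretched beyond a single bond.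

Now I go to the computed path. I take the geometry before anything else. The reacting atoms form a ring of four atoms at the saddle point. The optimised saddle point has a C3-C7 distance of 2.02 Å at the transition state. The forecast of 2.05 Å for C3-C7 is 0.03 Å longer than the calculated value and counts as a hit. For reference, the closed bicycle shows a C3-C7 distance of 1.56 Å at the product end of the path.

How high is the climb? One convention is needed: barriers are counted from the minimum at the reactant end of the path; unless something else is named they are given in electronic energy, in the gas phase, at ωB97M-V/def2-TZVP//B3LYP-D3(BJ)/def2-SVP. The calculation finds a 63.1 kcal/mol barrier in electronic energy above the minimum at the reactant end of the path at ωB97M-V/def2-TZVP//B3LYP-D3(BJ)/def2-SVP in the gas phase. On this height, the blind forecast of 56.0 kcal/mol for the barrier in electronic energy above the minimum at the reactant end of the path at ωB97M-V/def2-TZVP//B3LYP-D3(BJ)/def2-SVP in the gas phase lies 7.1 kcal/mol under the calculated value. The two ends of the step are separated by a 38.6 kcal/mol reaction energy in electronic energy between the minima at the two ends of the path at ωB97M-V/def2-TZVP//B3LYP-D3(BJ)/def2-SVP in the gas phase.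

How do the bonds move? Along the path the bonds change in one stage. I need one definition before I go on: by bond order is meant the Wiberg bond order in the IAO basis, by charge the IAO charge, at B3LYP-D3(BJ)/def2-SVP. At the saddle point I read C3-C7 with a bond order of 0.49 at the transition state. Around the four-atom ring come C3-C8 with a bond order of 1.24, C8-N2 with a bond order of 1.59 and C7-N2 with a bond order of 1.20.

How far along is the new bond? C3-C7 has covered 48% of the way to its product bond order. Where the saddle point sits on the path is the remaining question, and the blind forecast that the transition state would be late does not hold: the transition state is central.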